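How high is the barrier for `CC[N+:1](=[CH2:2])[O-:7].Fc1cc(F)cc([C:5]#[CH:4])c1>>CC[N:1]1[CH2:2][CH:4]=[C:5](c2cc(F)cc(F)c2)[O:7]1`, and what does its transition state look like?

Seeing only the structures, the forecaster thought of a nitrone closing a new ring onto a terminal alkyne. That is a good place for us to start too, so let us name what we are looking at. The step drawn here, read from left to right, is a 1,3-dipolar cycloaddition of a nitrone to an alkyne. Partner A is `[CH2:2]=[N+:1]([O-:7])CC`, which bears N1, C2 and O7, and partner B is `[CH:4]#[C:5]c1cc(F)cc(F)c1`, which bears C4 and C5.

Now read the drawing patiently. Two bonds form. C2-C4 joins the methylene end of partner A to the terminal carbon of the alkyne, and O7-C5 joins the oxygen to the alkyne carbon that bears the difluorophenyl ring. C2-N1 drops to a single bond. C4-C5 is drawn triple on the left and double on the right. The product is a five-membered ring made of N1, C2, C4, C5 and O7.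

From here the forecaster had to reason without any numbers. The forecaster reasoned that the electron-poor ring would lower the empty orbital of partner B and bring it closer to the filled orbital of partner A. It judged that this would speed the step. A linear alkyne would have to bend at both carbons, which should cost distortion energy. The forecaster judged that the approach to C2 would be easy with only two hydrogens there. The forecaster guessed a figure for the barrier above the complex of the two partners. It expected both forming bonds to be still long at the saddle point, and it guessed a length for each. The forecaster expected the electronic bias to leave C2-C4 shorter than O7-C5. It pictured only partial bending of the alkyne, and it reasoned that the geometry would stay unlike the product. The forecaster concluded that the transition state would be early.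

Now to the calculation, and to the height of the climb. Unless something else is named, barriers are counted from the complex of the two partners and given in electronic energy, in the gas phase, at ωB97M-V/def2-TZVP//B3LYP-D3(BJ)/def2-SVP. Level after level on the same structures (the saddle point and the minima on both sides, from B3LYP-D3(BJ)/def2-SVP), the barrier in electronic energy above the complex of the two partners in the gas phase reads 13.7 kcal/mol at B3LYP-D3(BJ)/def2-SVP, 16.0 kcal/mol at B3LYP-D3(BJ)/def2-TZVP, 11.8 kcal/mol at PBE0-D3(BJ)/def2-SVP, 17.9 kcal/mol at ωB97X-D/6-311+G(d,p) and 17.1 kcal/mol at ωB97M-V/def2-TZVP. The blind forecast of 15.0 kcal/mol for the barrier in electronic energy above the complex of the two partners at ωB97M-V/def2-TZVP//B3LYP-D3(BJ)/def2-SVP in the gas phase proved 2.1 kcal/mol too low.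

You may ask what goes into that climb. What does reshaping the two molecules cost? The electronic distortion energy of partner B at B3LYP-D3(BJ)/def2-SVP in the gas phase, 9.6 kcal/mol, is smaller than that of partner A, 11.0 kcal/mol. Their contact at the saddle point brings an electronic interaction energy of -14.5 kcal/mol between the two distorted partners at the transition state at B3LYP-D3(BJ)/def2-SVP in the gas phase.

Next, the frontier orbitals of each molecule. Partner A has the HOMO of partner A at -6.1 eV at B3LYP-D3(BJ)/def2-SVP and the LUMO of partner A at -0.7 eV at B3LYP-D3(BJ)/def2-SVP. Partner B has the HOMO of partner B at -7.0 eV at B3LYP-D3(BJ)/def2-SVP and the LUMO of partner B at -1.6 eV at B3LYP-D3(BJ)/def2-SVP. The gap from the HOMO of partner A to the LUMO of partner B at B3LYP-D3(BJ)/def2-SVP, 4.6 eV, is smaller than the gap from the HOMO of partner B to the LUMO of partner A at B3LYP-D3(BJ)/def2-SVP, 6.3 eV. Over the whole step the path carries a -46.0 kcal/mol reaction energy at ωB97M-V/def2-TZVP//B3LYP-D3(BJ)/def2-SVP in the gas phase, in electronic energy, between the minima at the two ends of the path.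

Let us go back to the top of the climb and look at the geometry. The saddle point has a single imaginary frequency of 397i cm-1. On the new carbon-carbon bond, the optimised structure has C2-C4 measuring 2.10 Å at the transition state. The forecast of 2.22 Å for C2-C4 proved 0.12 Å too long, which counts as a hit. The other forming bond shows O7-C5 measuring 2.26 Å. The forecast of 2.38 Å for O7-C5 proved 0.12 Å too long, which counts as a hit.

Lengths are one measure, and bond orders are another. Charges are IAO charges and bond orders are Wiberg bond orders in the IAO basis, at B3LYP-D3(BJ)/def2-SVP. The two new bonds show a C2-C4 bond order of 0.39 at the transition state and an O7-C5 bond order of 0.24. The three bonds of the old framework show a C2-N1 bond order of 1.37, a C4-C5 bond order of 2.45 and an N1-O7 bond order of 1.26.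

How far have the new bonds come? C2-C4 has made 38% of its change in bond order, while O7-C5 has made 23% of its change in bond order. The two forming bonds have made 31% of their change in bond order on average. The step has a synchronicity of 0.75 at the transition state. Along the path the bonds change in one stage, and along the path O7-C5 lags behind C2-C4. Charge moves as well: partner A has given up 0.06 e of charge at the transition state, and partner B has taken up 0.06 e of charge at the transition state.

That leaves the place of the saddle point along the path: the blind forecast that the transition state would be early holds: the saddle point is early.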